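The forecaster thought of two hydrogens changing partners on seeing `CCC[CH2:3][OH:4].C[C@@H](Br)[CH:2]=[O:7]>>CCC[CH:3]=[O:4].C[C@@H](Br)[CH2:2][OH:7]`. As drawn, from left to right, this step is an uncatalysed transfer of two hydrogens from an alcohol to a carbonyl group. Partner A is `CCC[CH2:3][OH:4]`, which bears H4, C3, O4 and H3, and partner B is `C[C@@H](Br)[CH:2]=[O:7]`, which bears C2 and O7. C3 carries a propyl chain, H3 and the oxygen O4, which holds H4. C2 is the carbonyl carbon of partner B, and the carbon beside it bears the bromine and a methyl group. Two bonds break, H3-C3 and O4-H4, and two form, H3-C2 and H4-O7.

The forecaster pictured H3 moving as a hydride from C3 to C2. It pictured H4 moving as a proton from O4 to O7. The forecaster expected both moves to run through one cyclic arrangement of the reacting atoms. The forecaster reasoned that the bromine should make C2 a better hydride acceptor. It judged the propyl chain a mild donor that should help release the hydride. The forecaster argued that the exchange should be slightly downhill overall. It assumed that neither partner would be activated by a metal or a strong base. The forecaster reasoned that the negative charge developing in the step should then have no outside stabilisation. From these points the forecaster inferred a figure for the barrier above the complex of the two partners.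

For the geometry the forecaster expected the hydride roughly midway between C3 and C2. It expected H3-C3 to be stretched beyond its normal length. It reasoned that the slight downhill drive should pull that bond a little toward the reactant side. The forecaster expected a compact proton transfer and judged a length for O4-H4. The forecaster concluded that near-symmetric hydride positioning and a slightly downhill reaction should give a central transition state.

The calculation takes up the route of the step next. The path runs in one stage. For the energies, here the level is ωB97M-V/def2-TZVP//B3LYP-D3(BJ)/def2-SVP in the gas phase, energies are told in electronic energy and a barrier is measured from the complex of the two partners, save where something else is named. One cost on the way to the saddle is 43.0 kcal/mol of electronic energy to distort partner A into its transition-state shape at B3LYP-D3(BJ)/def2-SVP in the gas phase. The other is 17.3 kcal/mol of electronic energy to distort partner B into its transition-state shape at B3LYP-D3(BJ)/def2-SVP in the gas phase. Against these costs stands an electronic interaction energy of -42.4 kcal/mol between the two distorted partners at the transition state at B3LYP-D3(BJ)/def2-SVP in the gas phase. One starting point for the climb gives a barrier that comes to 18.0 kcal/mol above the separated molecules, in electronic energy at B3LYP-D3(BJ)/def2-SVP in the gas phase. The starting point used throughout this account gives a barrier that comes to 30.5 kcal/mol above the complex of the two partners, in electronic energy at ωB97M-V/def2-TZVP//B3LYP-D3(BJ)/def2-SVP in the gas phase. The blind forecast of 36.0 kcal/mol for the barrier in electronic energy above the complex of the two partners at ωB97M-V/def2-TZVP//B3LYP-D3(BJ)/def2-SVP in the gas phase turned out 5.5 kcal/mol too high. Beyond the barrier stands a reaction energy of -4.9 kcal/mol between the minima at the two ends of the path, in electronic energy at ωB97M-V/def2-TZVP//B3LYP-D3(BJ)/def2-SVP in the gas phase.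

The geometry of the breaking bonds comes next, and it starts from H3-C3 at 1.11 Å at the reactant end of the path. Next comes H3-C3 at 1.36 Å at the transition state. The forecast of 1.38 Å for H3-C3 turned out 0.02 Å too long, which counts as a hit. The oxygen side of partner A starts from O4-H4 at 0.97 Å at the reactant end of the path. Then the path brings O4-H4 at 1.15 Å at the transition state. The forecast of 1.20 Å for O4-H4 turned out 0.05 Å too long, which counts as a hit. On the receiving side the calculation places H3-C2 at 1.32 Å and H4-O7 at 1.23 Å. The path ends with H3-C2 at 1.11 Å at the product end of the path and H4-O7 at 0.97 Å.

Lengths alone leave the electronic side of the step open. Bond orders are Wiberg bond orders in the IAO basis and charges are IAO charges, at B3LYP-D3(BJ)/def2-SVP. The bond order of H3-C2 at the transition state, 0.48, is larger than that of H4-O7, 0.39. For the two bonds that break, the bond order of H3-C3 at the transition state, 0.45, and that of O4-H4, 0.48, are about the same. As drawn, C3-O4 rises to a double bond and C2-O7 drops to a single bond. The optimised structure shows a bond order of 1.30 for C3-O4 at the transition state and a bond order of 1.32 for C2-O7.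

Among the frontier orbitals stand the HOMO of partner A at -7.3 eV at B3LYP-D3(BJ)/def2-SVP and the LUMO of partner B at -1.6 eV at B3LYP-D3(BJ)/def2-SVP. The remaining pair is the HOMO of partner B at -7.4 eV at B3LYP-D3(BJ)/def2-SVP and the LUMO of partner A at 1.3 eV at B3LYP-D3(BJ)/def2-SVP. The gap from the HOMO of partner B to the LUMO of partner A at B3LYP-D3(BJ)/def2-SVP, 8.7 eV, is larger than the gap from the HOMO of partner A to the LUMO of partner B at B3LYP-D3(BJ)/def2-SVP, 5.7 eV. Between the two molecules, partner A has given up 0.25 e of charge at the transition state and partner B has taken up 0.25 e of charge at the transition state. One carbon goes from -0.02 e on C3 at the reactant end of the path to 0.16 e on C3 at the transition state. The other goes from 0.27 e on C2 at the reactant end of the path to 0.13 e on C2 at the transition state.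

How far has each bond come? H3-C3 has made 53% of its change in bond order, and H3-C2 has made 51% of its change in bond order. O4-H4 has made 44% of its change in bond order, and H4-O7 has made 45% of its change in bond order. Along the path H3-C3 and O4-H4 change together. The four forming and breaking bonds have made 48% of their change in bond order on average at the transition state. The blind forecast that the transition state would be central holds: the transition state is central.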